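Which bonds have to be made and broken in `C[C@@H](c1cccc(C#N)c1)[CH:8]=[O+:3][BH3-:6]>>C[C@@H](c1cccc(C#N)c1)[CH2:8][O:3][BH2:6]`, and what is each molecule in it?

The bond H6-C8 has to be made and the bond B6-H6 has to be broken. The step drawn here, read from left to right, is a hydride shift from boron to carbon in the Lewis adduct of a borane and a carbonyl compound. The left side is one molecule, the adduct of borane with an aldehyde, joined through B6 and O3. As drawn, it bears two formal charges, plus on O3 and minus on B6, and these cancel to a neutral molecule. O3 is double-bonded to C8, the aldehyde carbon, which has one hydrogen of its own. B6 carries three hydrogens, and H6 is one of them. B6 and C8 are bonded to O3 and have no bond to each other, so the two ends of the hydrogen shift are linked through O3 alone. The right side is again one molecule, an alkoxyborane with no formal charge on any atom. The former H6 is now bonded to C8, which has become a methylene carbon in a primary alkoxy group, and B6 has two hydrogens. C8-O3 drops to a single bond. The carbon next to C8 is a stereocentre carrying a methyl group and a phenyl ring, and that ring has a cyano group meta to the stereocentre.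

Each reaction energy is the difference between the reactant and the product, each at its lowest located minimum: what the product side has, less what the reactant side has; throughout this class one molecule becomes another; geometries, harmonic frequencies and energies are all computed at B3LYP-D3(BJ)/def2-SVP in the gas phase. A correction of +2.7 kcal/mol leads from this step's reaction energy of -39.1 kcal/mol in electronic energy to -36.4 kcal/mol with zero-point energy. Every vibration keeps some energy even at absolute zero, its zero-point energy; as many molecules leave as entered, and what changes is how stiff the vibrations are. Over all 14,077 computed steps in which one molecule becomes another, whatever their class, none larger than 26 non-hydrogen atoms, the median correction is 0.0 kcal/mol, four in five from -0.9 kcal/mol to +1.8 kcal/mol; so a step of no known class is estimated by its electronic reaction energy unchanged, with 1.8 kcal/mol as the margin. For the 253 steps counted in this class alone the correction has a median of +2.6 kcal/mol and spans +2.1 kcal/mol to +2.8 kcal/mol in four cases of five; the step told here stands inside that range. To estimate the reaction energy with zero-point energy of a further step of this class, add 2.6 kcal/mol to its electronic reaction energy and allow 0.5 kcal/mol, as far as that range reaches from the median; neither margin says how accurate a reaction energy is at this level: each measures the spread of the correction. Here the rule by the count of molecules leaves -39.1 kcal/mol as it stands, and the calculation gives -36.4 kcal/mol: a gap of 2.7 kcal/mol, outside that rule's margin of 1.8 kcal/mol. By the class's rule the estimate is -39.1 kcal/mol plus 2.6 kcal/mol, or -36.5 kcal/mol: a gap of 0.1 kcal/mol to the computed -36.4 kcal/mol, inside that rule's margin of 0.5 kcal/mol; on this step the class's rule is the closer of the two.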